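`COC(=O)[C:10]1=[C:6](c2ccccc2F)[N:1](C)[C:5](=[O:2])[C:7]1=[O:4]>>COC(=O)[C:10](/[C:6](c1ccccc1F)=[N:1]/C)=[C:7]=[O:4].[C-:5]#[O+:2]`

`COC(=O)[C:10]1=[C:6](F)[N:1](C)[C:5](=[O:2])[C:7]1=[O:4]>>COC(=O)[C:10](/[C:6](F)=[N:1]/C)=[C:7]=[O:4].[C-:5]#[O+:2]`

As drawn, from left to right, either reaction is a loss of carbon monoxide from a pyrrole-2,3-dione to an imidoylketene.

The 2-fluorophenyl member and the fluoro member share one five-membered ring, which runs N1, C5, C7, C10, C6 and back to N1. In both, N1 carries a methyl group, C5 is an amide carbonyl carbon bearing O2, C7 is a ketone carbonyl carbon bearing O4, and C10 carries a methyl ester group. A double bond joins C10 and C6.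

Two bonds break in each reaction, N1-C5 and C5-C7, and none forms as drawn. C5 leaves the ring with O2 as carbon monoxide. C5-O2 rises to a triple bond; in what remains, N1-C6 rises to a double bond, C10-C6 drops to a single bond and C7-C10 rises to a double bond.

The one group that is changed stands on C6. In the 2-fluorophenyl member, C6 bears a benzene ring through one ring carbon, with a fluorine on the neighbouring ring carbon. In the fluoro member, C6 bears a fluorine atom directly. C6 belongs to neither breaking bond. It sits next to N1, one end of N1-C5, and its own bonds to N1 and C10 change as drawn.

The other product of each reaction is the open-chain imidoylketene, with the methyl group still on N1, the ester group on C10 and the changed group on C6.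

One set of geometries, from B3LYP-D3(BJ)/def2-SVP, serves both kinds of energy, and the harmonic frequencies come from there too; every barrier below is computed at B3LYP-D3(BJ)/def2-SVP in the gas phase; no lower barrier is named where the two lie within 1.0 kcal/mol; both members' barriers are counted from the reactant at its lowest located minimum; the free energies are for 298.15 K, each molecule taken as an ideal gas at 1 atm. In electronic energy the calculation gives 45.4 kcal/mol for the 2-fluorophenyl member and 38.6 kcal/mol for the fluoro member; between the two lies a gap of 6.8 kcal/mol, the fluoro member being the lower. The barriers in free energy are 41.1 kcal/mol for the 2-fluorophenyl member and 34.0 kcal/mol for the fluoro member: the two lie 7.1 kcal/mol apart, and the fluoro member has the lower barrier. The barriers move by -4.3 kcal/mol for the 2-fluorophenyl member and by -4.6 kcal/mol for the fluoro member between electronic energy and free energy; with its sign, as the fluoro member's barrier less the 2-fluorophenyl member's, the gap reads -6.8 kcal/mol and then -7.1 kcal/mol: a move of 0.3 kcal/mol. Over 202 counted pairs, made of 139 reactions of this class, 4.6 kcal/mol is the median size of a barrier's move and 0.3 kcal/mol that of a gap's; eight of ten gaps move by 0.8 kcal/mol or less; of the 139 pairs whose gap is called in electronic energy, the order in free energy is the same in 133, the reverse in none and too close to call in 6; this pair is among those counted. For a further pair of this class, take the gap in electronic energy as the estimate of the gap in free energy, usually to within 0.8 kcal/mol; against a gap's 0.3 kcal/mol, a barrier's own median move is 4.6 kcal/mol: twice as much or more; none of these numbers says how accurate the harmonic treatment is. Here the gap moves by 0.3 kcal/mol, which is within the allowance of 0.8 kcal/mol; the order of the two holds, with the fluoro member the lower in electronic energy as in free energy.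

How often such an estimate holds was counted on some computed cases of the class; for further cases it may hold less often.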